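In which ring of atoms do the bonds change? The reaction as drawn holds the atoms of that ring: `C[O:9][CH3:8].CC(C)(N)[CH:6]=[CH2:1]>>CC(C)(N)[CH:6]([CH2:1][O:9]C)[CH3:8]`.

Sorted by what happens to the bonds, this step stands with steps that start from two molecules, from a public data set, recomputed at one level, in which likewise a carbon-carbon bond forms, a carbon-oxygen bond forms, a carbon-oxygen bond breaks and a carbon-carbon double bond becomes a single bond. The class takes in which changing bonds share an atom and leaves out all else in a structure; in size the members go up to 10 non-hydrogen atoms.

What are the two molecules? One is dimethyl ether, `C[O:9][CH3:8]`: the oxygen atom O9 stands between two methyl groups, and the carbon of one of them is labelled C8. The other is `[CH2:1]=[CH:6]C(C)(C)N`, with a carbon-carbon double bond between C1 and C6.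

What sits at the reacting atoms? C1 is a methylene end and bears two hydrogens. C6 bears one hydrogen and is joined to a carbon that carries two methyl groups and an amino group. C8 bears three hydrogens, and O9 bears the second methyl group of the ether.

Which atoms close the ring? At the saddle point the reacting atoms C1, C6, C8 and O9 form a ring of four atoms, two from each molecule.

Which bonds change along that ring? C8-O9 breaks. C6-C8 forms and C1-O9 forms, and C6-C1 drops to a single bond.

What is new in the product, `C[O:9][CH2:1][CH:6]([CH3:8])C(C)(C)N`? C6 now bears the methyl group of C8, and C1 bears a methoxy group through O9.

The two barriers told here count from the separated molecules; in this class two molecules meet at the saddle point; all at B3LYP-D3(BJ)/def2-SVP, geometries and harmonic frequencies too, as ideal gases at 298.15 K and 1 atm each. To the electronic barrier are added the changes in zero-point energy and thermal enthalpy and the entropy term, which is minus the temperature times the change in entropy. For this step the calculation gives 76.2 kcal/mol in electronic energy and 86.1 kcal/mol in free energy: its correction is +9.9 kcal/mol. The entropy term alone comes to +11.4 kcal/mol: at the saddle point two molecules move as one unit, and free motion has turned into vibration. 170 of this class's steps give a median correction of +12.6 kcal/mol; their middle four fifths span +9.8 kcal/mol to +14.2 kcal/mol; the step told here lies inside that range. With 12.6 kcal/mol added, the electronic barrier met the barrier in free energy within 2.8 kcal/mol in at least four of five counted steps; the same serves for a further step of the class. This step's own sum, 88.8 kcal/mol, misses the computed 86.1 kcal/mol by 2.7 kcal/mol: inside the margin.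

How often such an estimate holds was counted on some computed cases of the class; for further cases it may hold less often.

B3LYP-D3(BJ)/def2-SVP puts this step's electronic barrier too low: on the same geometries ωB97M-V/def2-TZVP gives 83.3 kcal/mol.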